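`CCOC(=O)[C:6]1=[C:8](C)[N:2](C)[C:1](=[O:4])[C:7]1=[O:5]>>CCOC(=O)[C:6](/[C:8](C)=[N:2]/C)=[C:7]=[O:5].[C-:1]#[O+:4]`

`C[Si](C)(C)[C:6]1=[C:8](C)[N:2](C)[C:1](=[O:4])[C:7]1=O>>C[Si](C)(C)[C:6](/[C:8](C)=[N:2]/C)=[C:7]=O.[C-:1]#[O+:4]`

Taken from left to right as drawn, the one reaction is a loss of carbon monoxide from a pyrrole-2,3-dione to an imidoylketene and so is the other.

Both reactions begin with one five-membered ring on the left-hand side and end with two separate molecules on the right-hand side, an open-chain imidoylketene and carbon monoxide. The ring consists of N2, C1, C7, C6 and C8 in the ethoxycarbonyl member and the trimethylsilyl member alike. Two bonds break in each: N2-C1 and C1-C7. C1 and O4 make up the carbon monoxide, where C1-O4 rises to a triple bond. N2, C8, C6 and C7 make up the open chain of the imidoylketene. In that chain N2-C8 rises to a double bond, C7-C6 rises to a double bond, and C6-C8 drops to a single bond.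

The one group that is changed stands on C6 on both sides: an ethoxycarbonyl group in the ethoxycarbonyl member, a trimethylsilyl group in the trimethylsilyl member. On the left-hand side C6 is a ring atom between C7 and C8; on the right-hand side it joins the imine carbon C8 to the ketene carbon C7. The group therefore sits on an atom whose bonds change, and C6 stands next to C7, an atom of the broken bond C1-C7. The broken bond N2-C1 lies further off.

Reaction energies are ranked with their signs, the more negative being the lower, and not ranked at 1.0 kcal/mol or less apart; structures are not part of the comparison: reactants and products are those of B3LYP-D3(BJ)/def2-SVP, and so are the harmonic frequencies; a reaction energy is, for both members, the difference between the separate, relaxed molecules of the two sides, left-hand side subtracted from right-hand side; only the kind of energy changes; level and medium stay B3LYP-D3(BJ)/def2-SVP and the gas phase; in the free energies the temperature is 298.15 K and each molecule is an ideal gas at 1 atm; where one molecule becomes two, vibration is traded for the free motion of a further molecule, and the entropy so gained puts the reaction energy in free energy below the electronic one.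

For the reaction energy in electronic energy the calculation returns 41.7 kcal/mol for the ethoxycarbonyl member and 35.3 kcal/mol for the trimethylsilyl member, so that the trimethylsilyl member lies 6.4 kcal/mol lower.

In free energy, 25.1 kcal/mol is computed as the reaction energy of the ethoxycarbonyl member, 19.6 kcal/mol as that of the trimethylsilyl member: the trimethylsilyl member is lower in reaction energy by 5.5 kcal/mol.

The difference, the trimethylsilyl member's reaction energy less the ethoxycarbonyl member's, is what a formal exchange would cost or give: the trimethylsilyl member's reaction forwards together with the ethoxycarbonyl member's backwards.

The step from electronic energy to free energy changes the reaction energy of the ethoxycarbonyl member by -16.6 kcal/mol and that of the trimethylsilyl member by -15.7 kcal/mol; the difference reads -6.4 kcal/mol in electronic energy and -5.5 kcal/mol in free energy and so changes by 0.9 kcal/mol.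

In this class, where 202 pairs of 139 reactions are counted, the median shift of a reaction energy is 16.5 kcal/mol in size, the median change of a difference 0.4 kcal/mol; eight in ten differences change by 0.8 kcal/mol or less; ranking is possible in electronic energy for 150 pairs: in free energy the ranking comes out the same in 144, opposite in none, too close to call in 6; this pair is part of that count.

Looking ahead to the next pair of this class, the difference in electronic energy is kept as the estimate in free energy, with 0.8 kcal/mol either way covering eight cases out of ten; the ranking is kept in 144 of 150 ranked pairs; the 0.4 kcal/mol of a difference compares with 16.5 kcal/mol for a reaction energy on its own: at least double; the accuracy of the harmonic treatment is not what these counts test.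

Held against that rule, this pair's difference changes by 0.9 kcal/mol, outside the rule's 0.8 kcal/mol; in electronic energy as in free energy, the lower reaction energy belongs to the trimethylsilyl member.

How often such an estimate holds was counted on some computed cases of the class; for further cases it may hold less often.

On the same geometries the more reliable ωB97M-V/def2-TZVP gives electronic reaction energies of +31.4 kcal/mol for the ethoxycarbonyl member and +25.3 kcal/mol for the trimethylsilyl member.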